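What can I say about this barrier before anything is computed for this molecule? I start from the drawings and nothing else.

The two reactants are `C/[CH:9]=[CH:2]\N` and `O=[CH:7][NH:5]O`. In one of them, C9 and C2 are joined by a double bond; C9 carries a methyl group, C2 an amino group. In the other, C7 is a formyl carbon bonded to N5, and N5 carries a hydroxyl group. The product is `C[CH:9]([CH:2](N)[CH:7]=O)[NH:5]O`. I compare the two sides atom by atom. C2 is now bonded to C7, so C2-C7 forms. C9 is now bonded to N5, so C9-N5 forms. C7 and N5 are no longer joined, so N5-C7 breaks. C2-C9 drops to a single bond. Four atoms do the work: C2, C9, N5, C7. They close a ring of four atoms at the transition state. The formyl group and the nitrogen end up on neighbouring carbons.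

Now I need something to lean on. Which set of reactions does this one belong to, and what do the members share?

The members of the class share this much: C2-C7 and C9-N5 form, N5-C7 breaks, and C2-C9 changes its bond order, from two reactant molecules, in the RGD1 data set, computed anew at B3LYP-D3(BJ)/def2-SVP. Nothing else is shared by rule. The numbers of the class are counted over 47 of the reactions of this class from the RGD1 data set that we have computed anew, each with a path of our own that joins its two ends.

Before I take an energy from that set, I fix the convention: energies are given in electronic energy at ωB97M-V/def2-TZVP//B3LYP-D3(BJ)/def2-SVP in the gas phase, unless something else is named, and a barrier is counted from the complex of the two partners.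

How high do these barriers lie? The count over the set yields a median barrier of the class of 56.5 kcal/mol in electronic energy above the complex of the two partners. That is my anchor. It is a median, not a statement about my molecule.

What does the card say for my case, and how did it do? Here the class card's estimate of 56.7 kcal/mol for the barrier in electronic energy above the complex of the two partners at ωB97M-V/def2-TZVP//B3LYP-D3(BJ)/def2-SVP in the gas phase, made without this reaction, came out 3.1 kcal/mol too high. How good is such an estimate across the set? Testing the card on itself leaves a mean absolute error of 7.3 kcal/mol for the card's own estimate of the barrier in electronic energy (the median of the other members), each member left out in turn. Also, for 15% of the members the left-out estimate lies within two kcal/mol of the calculated barrier. I note both numbers and move on.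

Now the case itself. For this reaction the calculation finds a barrier of 53.6 kcal/mol in electronic energy above the complex of the two partners at ωB97M-V/def2-TZVP//B3LYP-D3(BJ)/def2-SVP in the gas phase. The two ends of the path are separated by a reaction energy of -1.6 kcal/mol in electronic energy between the minima at the two ends of the path at ωB97M-V/def2-TZVP//B3LYP-D3(BJ)/def2-SVP in the gas phase.

Lengths come next. What range does the set give for the carbon-carbon bond that forms? I find a 10th-percentile C2-C7 length of 1.60 Å at the transition states of the class, a median C2-C7 length of 1.78 Å and a 90th-percentile C2-C7 length of 2.14 Å. For the bond that breaks, the set has a 10th-percentile N5-C7 length of 1.52 Å.

What does the saddle point of my reaction look like? The optimised structure has 1.78 Å for C2-C7 and 2.16 Å for C9-N5 and 1.54 Å for N5-C7 at the transition state.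

I go through the card's estimates bond by bond. For the carbon-carbon bond, the class card's estimate of 1.79 Å for C2-C7 at the transition state, made without this reaction, came out 0.01 Å too long. For the carbon-nitrogen bond that forms, the class card's estimate of 2.02 Å for C9-N5 at the transition state, made without this reaction, came out 0.14 Å too short. For the one that breaks, the class card's estimate of 1.54 Å for N5-C7 at the transition state, made without this reaction, came out exactly right.

One question is left: which of the three changes has come furthest at the saddle point? I need a yardstick for that, and by bond order is meant the Wiberg bond order in the IAO basis, at B3LYP-D3(BJ)/def2-SVP. On that yardstick, at the transition state, C9-N5 is less advanced than C2-C7. Likewise, at the transition state, C2-C7 is further along than N5-C7. For the two bonds at nitrogen, at the transition state, N5-C7 and C9-N5 are about equally far along.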